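What has to change at the atoms in `FC(F)(F)[C:2]1=[C:1](c2ccccc2)[CH2:7][C:9](=[O:4])[CH2:5]1>>[O+:4]#[C-:9].FC(F)(F)[C:2]([C:1](c1ccccc1)=[CH2:7])=[CH2:5]`, and how high is the barrier for this step?

Start with the bonds. C7-C9 and C5-C9 break, and no bond forms between atoms that were apart. The other four changes concern bonds that stay in place and change their order. C7-C1 rises to a double bond. C2-C5 rises to a double bond. C1-C2 drops to a single bond. C9-O4 is drawn as a double bond in the ketone and as a triple bond in the small product.

Now read those changes against the drawing. The ketone `[O:4]=[C:9]1[CH2:7][C:1](c2ccccc2)=[C:2](C(F)(F)F)[CH2:5]1` is a five-membered ring of C1, C2, C5, C9 and C7, with C9 as the carbonyl carbon bearing O4. C1 and C2 share the ring double bond; C1 carries the phenyl group and C2 carries the trifluoromethyl group. C5 and C7 are the two methylene carbons, and each stands between C9 and one end of that double bond.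

Take C9 out with its oxygen and the ring is gone. What leaves is carbon monoxide, `[C-]#[O+]`, a molecule of two atoms. What remains is an open chain of four carbons, C7, C1, C2 and C5, drawn as `[CH2:7]=[C:1]([C:2](=[CH2:5])C(F)(F)F)c1ccccc1`. C5 and C7 each keep their two hydrogens and are now the methylene ends of the chain. The double bonds stand at the two ends of the chain, and C1-C2 is the single bond in its middle. No bond to the phenyl group or the trifluoromethyl group changes.

That leaves the height of the barrier.

Each number in a solvent rests on single points at the gas-phase geometries, in electronic energy at B3LYP-D3(BJ)/def2-SVP, and is set against the gas phase; the barrier is counted from the minimum at the reactant end of the path; up to 0.5 kcal/mol counts as about the same.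

The calculation finds a barrier of 55.5 kcal/mol in the gas phase.

In the conductor-like model acetonitrile raises the barrier by 2.1 kcal/mol and toluene raises it by 1.2 kcal/mol.

In SMD acetonitrile raises the barrier by 4.3 kcal/mol and toluene raises it by 3.5 kcal/mol.

The two continuum models part most for toluene: SMD gives a barrier 2.3 kcal/mol higher than the conductor-like model.

Charges are IAO charges.

The labelled atoms as drawn are the ring carbons C1, C2, C5, C7 and C9 and the ketone oxygen O4, and at them C7-C9 and C5-C9 break, C7-C1 and C2-C5 rise to double bonds, C1-C2 drops to a single bond and C9-O4 rises to a triple bond.

The labelled atoms bear 0.41 e less charge, whatever its sign, at the transition state than at the reactant end of the path.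

Take 100 steps computed alike whose labelled atoms bear over 0.10 e less charge, signs aside, at the transition state: acetonitrile in the conductor-like model lowers the barrier in 31 of them, leaves it about the same in 35 and raises it in 34; this step is among the 34 with the higher barrier; in SMD acetonitrile raises this step's barrier.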